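The bonds to be made and broken carry their labels in `C[C@@H]1[C@@H]2C[C@:6]2([OH:8])[CH2:3]1>>CC([C@@H]1C[C:6]1=[O:8])[CH3:3]`: C3-H8 is the one to be made, O8-H8 and C3-C6 the two to be broken. The steps of one class all share one pattern of changing bonds between the same elements; in this step a carbon-hydrogen bond forms, a carbon-carbon bond breaks, a hydrogen-oxygen bond breaks and a carbon-oxygen single bond becomes a double bond; the members are steps that start from one molecule, taken from two public data sets and computed anew. Of a structure only the changing bonds, and which of them have an atom in common, decide on membership; 10 non-hydrogen atoms is the largest member's size. The reactant has five ring carbons in two rings. A four-membered ring, made up of C3, C6 and two methine carbons, shares one bond with a three-membered ring, and that shared bond runs from C6 to one of the methine carbons. The remaining member of the three-membered ring is a methylene carbon. C6 bears the hydroxyl group, O8 with H8, and carries no hydrogen of its own. C3 is a methylene group that links C6 to the methine carbon bearing the methyl group. C3 and O8 are both attached to C6, so the two atoms that exchange H8 stand on one carbon. At the saddle point, C3, C6, O8 and H8 form a ring of four atoms. Loss of C3-C6 opens the four-membered ring. The product is a cyclopropanone: C6-O8 rises to a double bond, and C3, now a methyl group, forms an isopropyl group with the methine carbon and its methyl group. Measured from the minimum at the reactant end of the path, the two barriers share one level, B3LYP-D3(BJ)/def2-SVP in the gas phase, which also gave geometries and harmonic frequencies; in this class one molecule passes through the saddle point. Zero-point energy is what a molecule's vibrations keep at absolute zero; a barrier takes in its change from starting point to saddle point. -4.6 kcal/mol: that is the correction of this step, whose barrier is 79.2 kcal/mol in electronic energy and 74.6 kcal/mol with zero-point energy. 191 steps of the class are counted: their median correction is -4.9 kcal/mol, and four of five run from -5.7 kcal/mol to -3.9 kcal/mol; this step's correction lies inside that range. To estimate a further step of this class, take 4.9 kcal/mol off its electronic barrier and expect to be within 1.0 kcal/mol, as for at least four in five counted steps. Tried on this step: 79.2 kcal/mol with 4.9 kcal/mol taken off comes to 74.3 kcal/mol; the calculation gives 74.6 kcal/mol: 0.3 kcal/mol off, inside the margin.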